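Let us start with what stands on the board. The starting structure is `CCC#[C:6][C:8]#[N:4]`: an ethyl group on one end of a carbon-carbon triple bond, and a cyano group on the other end. The alkynyl carbon C6 is bonded directly to the cyano carbon C8, and C8 carries the nitrogen N4. On the far side of the alkyne sits the methylene carbon, which the other labelling, `C[CH2:1][C:3]#[C:6][C:8]#[N:4]`, calls C1, with its hydrogen H1 and a methyl group next to it.

From here we can draw two ways on. On path 2, written out as `CCC#[C:6][C:8]#[N:4]>>CCC#[C:6][N+:4]#[C-:8]`, the cyano group turns round: C6-N4 forms and C6-C8 breaks, and the reacting atoms form a ring of three atoms at the transition state. The product `[C-]#[N+]C#CCC` has a formal positive charge on nitrogen and a formal negative charge on the terminal carbon. On path 1, written as `C[CH2:1][C:3]#[C:6][C:8]#[N:4]>>C[CH:1]=[C:3]=[C:6]=[C:8]=[NH:4]`, the hydrogen moves along the chain: N4-H1 forms and C1-H1 breaks, and the multiple bonds in between are redrawn as a row of double bonds in `CC=C=C=C=N`. There the reacting atoms form a ring of six atoms at the transition state.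

What would one say from the drawings alone? The forecaster reasoned that the atoms between C1 and N4 all sit on triple bonds and that such a chain would have to bend a great deal to carry the hydrogen across. It also thought that the cumulated product should lie well above the starting nitrile. For the other path, the forecaster pictured a compact migration in which the alkynyl carbon would keep contact with the cyano unit throughout. It reasoned that the unsaturated migrating carbon could support the bridged arrangement. The forecaster judged that path 2 would have the lower barrier, with a clear gap between the two.

Before we write any energy down, the convention: barriers are counted from the minimum at the reactant end of the path; unless something else is named they are given in electronic energy, in the gas phase, at ωB97M-V/def2-TZVP//B3LYP-D3(BJ)/def2-SVP. On the question of which barrier is which, the blind forecast that path 2 would have the lower barrier holds: the barrier in electronic energy above the minimum at the reactant end of the path at ωB97M-V/def2-TZVP//B3LYP-D3(BJ)/def2-SVP in the gas phase on path 2, 63.6 kcal/mol, is lower than that on path 1, 91.6 kcal/mol. For the size of the separation, the blind forecast of 15.0 kcal/mol for the gap by which path 2 would lie below the other, both barriers taken in electronic energy above the minimum at the reactant end of the path at ωB97M-V/def2-TZVP//B3LYP-D3(BJ)/def2-SVP in the gas phase, came out 13.0 kcal/mol too small. Stated directly from the two computed barriers, the barrier in electronic energy above the minimum at the reactant end of the path at ωB97M-V/def2-TZVP//B3LYP-D3(BJ)/def2-SVP in the gas phase of path 2 lies 28.0 kcal/mol below that of path 1. Within what we have on the board, path 2 is favoured over path 1, of the paths computed.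

Now we look at the ends of the two paths. The calculation finds that the reaction energy in electronic energy between the minima at the two ends of the path at ωB97M-V/def2-TZVP//B3LYP-D3(BJ)/def2-SVP in the gas phase on path 1, 29.3 kcal/mol, is higher than that on path 2, 25.9 kcal/mol.

Next we ask what the two transition states look like from inside, and for that we need one more convention: by bond order is meant the Wiberg bond order in the IAO basis, at B3LYP-D3(BJ)/def2-SVP. On path 2, C6-N4 stands at 37% of its change in bond order at the transition state of path 2, and C6-C8 stands at 27% of its change in bond order. In the classification of the calculation, the transition state of path 2 is early. Turning to path 1, N4-H1 stands at 51% of its change in bond order at the transition state of path 1, and C1-H1 stands at 67% of its change in bond order. Here the transition state of path 1 is central. Side by side, the mean share of their change in bond order that the two forming and breaking bonds have made at the transition state of path 2, 32%, is smaller than that at the transition state of path 1, 59%. As for how evenly the bonds change, the synchronicity at the transition state of path 1, 0.86, and that at the transition state of path 2, 0.84, are about the same.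

Which way does the mean share of bond change go with the barrier in this pair?

In this pair the lower barrier in electronic energy above the minimum at the reactant end of the path at ωB97M-V/def2-TZVP//B3LYP-D3(BJ)/def2-SVP in the gas phase goes with the smaller mean share of their change in bond order that the two forming and breaking bonds have made at the transition state.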